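How do I read this sulfonium ylide step, atom by atom, and what does it tell me about a further step of its kind?

Start with the groups around the reacting atoms in `CCC[CH-:6][S@@+:9](C)[C:3](C)(C)[CH3:1]>>CCC[CH2:6][S:9]C.C[C:3](C)=[CH2:1]`. S9 bears a positive formal charge and three carbon partners: a methyl group, C6 and C3. C6 carries the negative formal charge, one hydrogen and a propyl chain. C3 carries three methyl groups, and one of these is C1, which holds H1.

The step drawn here, read from left to right, is an alpha',beta elimination of a free sulfonium ylide over five centres, the ylide carbon taking the beta hydrogen, giving an alkene and a sulfide.

The reactant `CCC[CH-:6][S@@+:9](C)[C:3](C)(C)[CH3:1]` is a single molecule, and the product side has two molecules, both without formal charges. One is the sulfide `CCC[CH2:6][S:9]C`, in which S9 is joined to C6 and a methyl group, and C6 carries two hydrogens, the former H1 among them, beside the propyl chain. The other is the alkene `[CH2:1]=[C:3](C)C`, with C1 as its methylene end and two methyl groups on C3. H1 passes from C1 to C6: H1-C1 breaks, and H1-C6 is the new bond. C3-S9 breaks as well, and that parts the two product molecules. C1-C3 rises to a double bond.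

One set of geometries, optimised at B3LYP-D3(BJ)/def2-SVP, serves both levels; reaction energies are differences between the separate, relaxed molecules of the two sides; the comparison is of electronic energies in the gas phase.

This step's reaction energy is -32.8 kcal/mol at B3LYP-D3(BJ)/def2-SVP and -31.3 kcal/mol at ωB97M-V/def2-TZVP; the shift is +1.5 kcal/mol.

For this class (62 counted steps), the shift has its median at +2.9 kcal/mol; +0.6 kcal/mol to +4.4 kcal/mol holds eight of ten; this step, one of those counted, lies inside that span.

On a further step of the class, add 2.9 kcal/mol to its reaction energy at B3LYP-D3(BJ)/def2-SVP to estimate the one at ωB97M-V/def2-TZVP, with a margin of 2.3 kcal/mol (how far that span reaches from its median); the margin tells how well the one level can stand in for the other in this class, not how accurate either is; a margin of more than half the median (2.3 kcal/mol on 2.9 kcal/mol) leaves the sign of the shift settled in eight cases of ten and its size open between +0.6 kcal/mol and +4.4 kcal/mol: what carries over is which way, not how far.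

Worked on this step, -32.8 kcal/mol plus 2.9 kcal/mol makes -29.9 kcal/mol; the calculation at ωB97M-V/def2-TZVP has -31.3 kcal/mol, a gap of 1.4 kcal/mol, inside the margin; taken over unchanged, the value at B3LYP-D3(BJ)/def2-SVP would lie 1.5 kcal/mol from the one at ωB97M-V/def2-TZVP.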